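`C/[N:5]=[CH:1]/C.N/[CH:4]=[CH:9]\N`

I start with the groups. C4 carries an amino group. C9 carries an amino group too. C1 carries a methyl group. N5 carries a methyl group as well. The reaction as drawn is `C/[N:5]=[CH:1]/C.N/[CH:4]=[CH:9]\N>>C[N:5]1[CH:4](N)[CH:9](N)[CH:1]1C`. I do the bookkeeping next. Two bonds form: C1-C9 and N5-C4. C9-C4 drops to a single bond. C1-N5 drops to a single bond. The product is a ring of four atoms, three carbons and one nitrogen.

Now for what one would expect from these structures. The forecaster reasoned that the amino groups would make C4 and C9 strongly nucleophilic. It reasoned that C1 would be the electrophilic end of its double bond and N5 the nucleophilic end. The forecaster expected C9 to attack C1 and push electron density onto N5. Positive character should then stay on C4 and its amino group should delocalise it. Only after that should N5 swing over to C4 and close the ring. So C1-C9 should change before N5-C4. The forecaster pictured a single transition state at the first contact, with two stages along the path. It expected the ring closure to run through a shallow region of separated charge with no second barrier. The transition state should sit midway between the two ends, central in its progress. The forecaster argued that the barrier would come from distorting both molecules and losing the double bond of C1-N5. It also reasoned that the amino and methyl groups would lower that cost.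

I turn to the calculation. The level is B3LYP-D3(BJ)/def2-SVP in the gas phase and the energies are given in electronic energy, unless something else is named; a barrier is counted from the complex of the two partners. Bond orders are Wiberg bond orders in the IAO basis.

Where does the transition state lie? The transition state lies at 34% of the stretch of the path in which the bonds change. The blind forecast that the transition state would be central does not hold: judged by how far the bond changes have come, the transition state is early. I read C1-C9 and N5-C4 at that point. 34% into the stretch of the path in which the bonds change, the electronic energy at B3LYP-D3(BJ)/def2-SVP in the gas phase stands at 55.4 kcal/mol above the complex of the two partners; C1-C9 is 1.83 Å long (bond order 0.59), N5-C4 is 2.45 Å long (0.13).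

The climb comes out as a barrier of 55.4 kcal/mol in electronic energy above the complex of the two partners at B3LYP-D3(BJ)/def2-SVP in the gas phase. Beside it stands a barrier of 55.4 kcal/mol in electronic energy above the complex of the two partners at ωB97M-V/def2-TZVP//B3LYP-D3(BJ)/def2-SVP in the gas phase. The height of the barrier: the blind forecast of 28.0 kcal/mol for the barrier in electronic energy above the complex of the two partners at B3LYP-D3(BJ)/def2-SVP in the gas phase came out 27.4 kcal/mol too low.

One stage or two along the path? The blind forecast that the path would run in two stages does not hold: along the path the bonds change in one stage. Now C1-C9 and N5-C4 as a pair: the forecast that C1-C9 would change before N5-C4 along the path has the numbers leaning in its favour: they put C1-C9 ahead, though not by enough on every measure for a firm call.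

Then I check N5-C4 and C1-C9 once more. 76% into the stretch of the path in which the bonds change, the electronic energy at B3LYP-D3(BJ)/def2-SVP in the gas phase stands at 26.1 kcal/mol above the complex of the two partners; C1-C9 is 1.54 Å long (bond order 0.97), N5-C4 is 1.96 Å long (0.68).

At 76% of that stretch the path is not yet at its end: the energy there lies 33.2 kcal/mol above the minimum at the product end of the path. The calculation gives a reaction energy in electronic energy between the minima at the two ends of the path at B3LYP-D3(BJ)/def2-SVP in the gas phase that comes to -7.1 kcal/mol.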